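Start with what is drawn. The reactant `N[C:9](N)=[CH:8][NH:6][CH:3]=[O:2]` is an open chain. C9 carries two amino groups and is double-bonded to C8. C8 is joined to N6, and N6 is joined to the formyl carbon C3, which is double-bonded to O2. The product `N[C:9]1(N)[O:2][CH:3]2[CH:8]1[NH:6]2` holds two fused rings. The three-membered one is made of C3, C8 and N6. The four-membered one is made of C9, O2, C3 and C8. To get there, C3-C8 forms and C9-O2 forms. C9-C8 drops to a single bond, and C3-O2 drops to a single bond. The reacting atoms C3, C8, C9 and O2 make up a ring of four atoms at the transition state.

What would one expect from the drawing alone? The forecaster reasoned that the two amino groups on C9 push electron density onto C8. The forecaster pictured C3 as the electrophilic partner, so C8 should reach for C3 at the outset. It reasoned that this would leave positive character on C9 and negative character on O2, and that O2 would swing onto C9 only afterwards. The forecaster therefore expected a path in two stages through a single transition state. The forecaster argued that the conjugated chain would have to give up its delocalisation to reach the top, so the transition state should lie late. The forecaster thought that the lost conjugation, a thermally disfavoured ring closure and two small fused rings in the product would make the barrier very high.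

Now the computed path, walked from the reactant end. Two conventions come with it: the charges are IAO charges and the bond orders are of Wiberg's kind, in the IAO basis, and energies are given in electronic energy at B3LYP-D3(BJ)/def2-SVP in the gas phase, unless something else is named, and a barrier is counted from the minimum at the reactant end of the path.

The thing to watch at the start of the stretch is the pair of distances across the ring that is to close. 1% into the stretch of the path in which the bonds change, the electronic energy at B3LYP-D3(BJ)/def2-SVP in the gas phase stands at 35.4 kcal/mol above the minimum at the reactant end of the path; C3-C8 is 2.09 Å long (bond order 0.13), C9-O2 is 2.76 Å long (0.02).

How does each of the two new bonds progress from there? For the carbon-carbon bond, C3-C8 is half changed at 31% of the stretch of the path in which the bonds change. For the carbon-oxygen bond, C9-O2 is half changed at 79% of that stretch. On the sequence, the blind forecast that C3-C8 would change before C9-O2 along the path holds: along the path C9-O2 lags behind C3-C8. The forecast that the path would run in two stages does not hold: along the path the bonds change in one stage.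

Where along this stretch is the top of the hill? The calculation finds that the transition state lies at 75% of the stretch of the path in which the bonds change. The blind forecast that the transition state would be late holds: judged by how far the bond changes have come, the transition state is late.

Beyond the top, the oxygen end of the four-membered ring is the place to look. 97% into the stretch of the path in which the bonds change, the electronic energy at B3LYP-D3(BJ)/def2-SVP in the gas phase stands at 56.5 kcal/mol above the minimum at the reactant end of the path; C3-C8 is 1.47 Å long (bond order 0.96), C9-O2 is 1.68 Å long (0.65).

That leaves the height of the climb. The path's own top corresponds to a barrier in electronic energy above the minimum at the reactant end of the path at B3LYP-D3(BJ)/def2-SVP in the gas phase that comes to 59.2 kcal/mol. A single-point energy on the same geometries yields a barrier in electronic energy above the minimum at the reactant end of the path at ωB97M-V/def2-TZVP//B3LYP-D3(BJ)/def2-SVP in the gas phase that comes to 52.4 kcal/mol. As to the height, the blind forecast of 50.0 kcal/mol for the barrier in electronic energy above the minimum at the reactant end of the path at B3LYP-D3(BJ)/def2-SVP in the gas phase came out 9.2 kcal/mol too low.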